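`N#C/[CH:7]=[CH:2]/[CH:1]=[CH2:6].C/[CH:4]=[CH:9]/C#N`

Two new single bonds have to be made, C6-C9 and C7-C4, and they join the ends of the diene `[CH2:6]=[CH:1]/[CH:2]=[CH:7]/C#N` to the two alkene carbons of `C/[CH:4]=[CH:9]/C#N`. In the same step C6-C1 drops to a single bond, C2-C7 drops to a single bond and C9-C4 drops to a single bond, while C1-C2 rises to a double bond. The product `C[C@H]1[C@H](C#N)CC=C[C@@H]1C#N` is a cyclohexene that carries two cyano groups and one methyl group. At the transition state the reacting atoms form a ring of six, and its shape is endo. How high does this saddle point lie, and how does the answer depend on what is meant by the word barrier?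

A convention comes before any number: the level is ωB97M-V/def2-TZVP//B3LYP-D3(BJ)/def2-SVP in the gas phase and the energies are given in electronic energy, unless something else is named; a barrier is counted from the separated molecules. Under this convention the calculation gives a barrier in electronic energy above the separated molecules at ωB97M-V/def2-TZVP//B3LYP-D3(BJ)/def2-SVP in the gas phase that comes to 21.7 kcal/mol.

The kind of energy is varied next, one correction at a time. With the vibrational ground state included, the same saddle point has a barrier in electronic energy with zero-point energy above the separated molecules at ωB97M-V/def2-TZVP//B3LYP-D3(BJ)/def2-SVP in the gas phase that comes to 23.7 kcal/mol. The thermal terms lead to a barrier in enthalpy above the separated molecules at ωB97M-V/def2-TZVP//B3LYP-D3(BJ)/def2-SVP in the gas phase that comes to 22.7 kcal/mol. What does the step to free energy do for two molecules that become one? Here going from electronic energy to free energy (harmonic, 1 atm) at B3LYP-D3(BJ)/def2-SVP in the gas phase raises the barrier, counted from the separated molecules, by 15.2 kcal/mol, and the result is a barrier in free energy (harmonic, 1 atm) above the separated molecules at ωB97M-V/def2-TZVP//B3LYP-D3(BJ)/def2-SVP in the gas phase that comes to 37.0 kcal/mol. Treating the low modes differently yields a barrier in free energy (low modes after Grimme, 1 atm) above the separated molecules at ωB97M-V/def2-TZVP//B3LYP-D3(BJ)/def2-SVP in the gas phase that comes to 37.4 kcal/mol. The standard state of a free energy for dissolved species is a reference concentration of one mole per litre, in place of the reference pressure of one atmosphere used for a gas. With the harmonic treatment and this other standard state, the computed value is a barrier in free energy (harmonic, 1 M) above the separated molecules at ωB97M-V/def2-TZVP//B3LYP-D3(BJ)/def2-SVP in the gas phase that comes to 35.1 kcal/mol.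

The level of theory is the second thing that can be varied while the structures stay fixed: with the saddle point and the minima on both sides kept as optimised at B3LYP-D3(BJ)/def2-SVP, the barrier in electronic energy above the separated molecules in the gas phase comes to 16.3 kcal/mol at B3LYP-D3(BJ)/def2-SVP, 19.6 kcal/mol at B3LYP-D3(BJ)/def2-TZVP, 20.0 kcal/mol at ωB97X-D/def2-SVP, 23.2 kcal/mol at ωB97X-D/def2-TZVP and 21.7 kcal/mol at ωB97M-V/def2-TZVP. Each of these can be set against the level of the geometry itself. For the basis set alone, in electronic energy in the gas phase, the change from B3LYP-D3(BJ)/def2-SVP to B3LYP-D3(BJ)/def2-TZVP//B3LYP-D3(BJ)/def2-SVP raises the barrier, counted from the separated molecules, by 3.3 kcal/mol. For the functional alone, in electronic energy in the gas phase, the change from B3LYP-D3(BJ)/def2-SVP to ωB97X-D/def2-SVP//B3LYP-D3(BJ)/def2-SVP raises the barrier, counted from the separated molecules, by 3.7 kcal/mol. For both at once, in electronic energy in the gas phase, the change from B3LYP-D3(BJ)/def2-SVP to ωB97X-D/def2-TZVP//B3LYP-D3(BJ)/def2-SVP raises the barrier, counted from the separated molecules, by 6.9 kcal/mol.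

Back at the level of the convention, with both refinements of the free energy in place, the calculation arrives at a barrier in free energy (low modes after Grimme, 1 M) above the separated molecules at ωB97M-V/def2-TZVP//B3LYP-D3(BJ)/def2-SVP in the gas phase that comes to 35.5 kcal/mol.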